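`C[C:8](/[N:1]=[CH:7]/O)=[N+:4]=[N-:5]`

One new bond has to be made here, C7-N5, and no bond has to be broken outright. The starting material `C[C:8](/[N:1]=[CH:7]/O)=[N+:4]=[N-:5]` is an open chain: C8 carries a methyl group, the imine nitrogen N1 and the diazo unit N4-N5, while C7 bears the hydroxyl group and is doubly bonded to N1. When the terminal nitrogen N5 reaches C7, the chain closes to the heterocycle `C[C:8]1=[N:1][CH:7](O)[N:5]=[N:4]1`. The drawn structures show what goes along with that. C7-N1 drops to a single bond. C8-N1 rises to a double bond. C8-N4 drops to a single bond. At the saddle point the reacting atoms N1, C7, N5, N4 and C8 form a ring of five atoms.

That is a tidy reshuffle of double bonds around a short chain, with nothing leaving and nothing arriving. For somebody who wants to know whether the open diazo compound survives or closes by itself, the questions are plain. How high is the climb to the saddle point? What does the ring closure give back? And how much does the answer depend on the level that is asked?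

A convention comes ahead of any figure: energies are given in electronic energy at B3LYP-D3(BJ)/def2-SVP in the gas phase, unless something else is named, and a barrier is counted from the minimum at the reactant end of the path. The saddle point and the minima on both sides were optimised at that same level, and the other levels are single points on those structures.

At the geometry's own level the ring closure has a barrier in electronic energy above the minimum at the reactant end of the path at B3LYP-D3(BJ)/def2-SVP in the gas phase that comes to 19.7 kcal/mol. The product end of the path comes with a reaction energy of -4.1 kcal/mol in electronic energy between the minima at the two ends of the path at B3LYP-D3(BJ)/def2-SVP in the gas phase.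

Next, the same method with its dispersion term left out. Here the calculation finds a barrier in electronic energy above the minimum at the reactant end of the path at B3LYP/def2-SVP//B3LYP-D3(BJ)/def2-SVP in the gas phase that comes to 20.3 kcal/mol, alongside a reaction energy of -3.7 kcal/mol in electronic energy between the minima at the two ends of the path at B3LYP/def2-SVP//B3LYP-D3(BJ)/def2-SVP in the gas phase. As for the size of that correction, at B3LYP-D3(BJ)/def2-SVP, in electronic energy, the D3(BJ) dispersion term moves the barrier, counted from the minimum at the reactant end of the path, by 0.6 kcal/mol, which counts as about the same.

The third level changes method and basis set alike. For the closure it yields a barrier in electronic energy above the minimum at the reactant end of the path at M06-2X/def2-TZVP//B3LYP-D3(BJ)/def2-SVP in the gas phase that comes to 22.5 kcal/mol, and for the energy balance a reaction energy of -11.9 kcal/mol in electronic energy between the minima at the two ends of the path at M06-2X/def2-TZVP//B3LYP-D3(BJ)/def2-SVP in the gas phase. Set against the geometry's own level, in electronic energy in the gas phase, the change from B3LYP-D3(BJ)/def2-SVP to M06-2X/def2-TZVP//B3LYP-D3(BJ)/def2-SVP raises the barrier, counted from the minimum at the reactant end of the path, by 2.8 kcal/mol.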